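How high is the barrier of this step, `c1ccc([C@H:7]([CH:4]=[CH2:5])[S:1][C:9]#[N:8])nc1>>c1ccc(/[CH:7]=[CH:4]\[CH2:5][N:8]=[C:9]=[S:1])nc1`, and what does its transition state look like?

The forecaster reasoned that the pyridine ring on C7 should stabilise positive or radical character at the carbon losing sulfur. Let us keep that thought in hand and read the drawing slowly.

As drawn, from left to right, this step is a [3,3]-sigmatropic rearrangement of an allylic cyanate or thiocyanate to an isocyanate or isothiocyanate.

Start on the left side at C7. That carbon carries the pyridine ring, the vinyl group C4-C5 and the sulfur S1. S1 is joined to C9, and C9 is joined to N8 by a triple bond. On the right side, C7 and C4 share a double bond, C5 is a methylene carbon bound to N8, and N8, C9 and S1 make up the isothiocyanate group. So N8-C5 forms and S1-C7 breaks. C4-C5 drops to a single bond, while C7-C4 rises to a double bond. C9-S1 rises to a double bond as well, and the triple bond N8-C9 becomes a double bond. At the transition state the reacting atoms S1, C9, N8, C5, C4 and C7 form a ring of six atoms.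

Now back to the forecaster. The forecaster expected the breaking S1-C7 bond to be stretched beyond a normal single bond at the transition state. The forming N8-C5 bond should still be longer than a normal single bond. The forecaster argued that a carbon able to delocalise charge should lower the barrier relative to a plain alkyl case. It reasoned that the cyclic course of the step would keep the barrier in check. The forecaster concluded that one bond largely broken and the other partly made would give a central transition state.

Now the calculation, one question at a time. Begin with the bond that breaks. It enters the path with S1-C7 measuring 1.89 Å at the reactant end of the path. The optimised structure has S1-C7 measuring 2.63 Å at the transition state. The forecast of 2.55 Å for S1-C7 is 0.08 Å shorter than the calculated value and counts as a hit.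

Next take the bond that forms. The path ends with N8-C5 measuring 1.44 Å at the product end of the path. The saddle point has N8-C5 measuring 2.27 Å at the transition state, and the forecast of 2.10 Å for N8-C5 is 0.17 Å shorter than the calculated value.

Bond orders are Wiberg bond orders in the IAO basis and charges are IAO charges, at B3LYP-D3(BJ)/def2-SVP. How far has each bond come at that point? In the calculation the two bonds carry an S1-C7 bond order of 0.29 at the transition state and an N8-C5 bond order of 0.23. S1-C7 has made 68% of its change in bond order, and N8-C5 has made 24% of its change in bond order. The two forming and breaking bonds have made 46% of their change in bond order on average, which comes with a synchronicity of 0.52 at the transition state. The blind forecast that the transition state would be central holds: the transition state is central. At the transition state, S1-C7 is further along than N8-C5. On the sequence, along the path S1-C7 changes before N8-C5, and along the path the bonds change in one stage.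

The rest of the ring deserves a look too. On the three-carbon side the structure has a C7-C4 bond order of 1.43 at the transition state and a C4-C5 bond order of 1.50. On the side of sulfur, carbon and nitrogen it has a C9-S1 bond order of 1.47 and an N8-C9 bond order of 2.46. Atom S1 carries 0.22 e on S1 at the reactant end of the path and -0.02 e on S1 at the transition state. Atom C5 carries -0.26 e on C5 at the reactant end of the path and -0.14 e on C5 at the transition state.

That leaves the energies. Energies are given in enthalpy at PBE0-D3(BJ)/def2-TZVP//B3LYP-D3(BJ)/def2-SVP in the gas phase and a barrier is counted from the minimum at the reactant end of the path, unless something else is named. The step as a whole comes with a -13.1 kcal/mol reaction energy at PBE0-D3(BJ)/def2-TZVP//B3LYP-D3(BJ)/def2-SVP in the gas phase, in enthalpy, between the minima at the two ends of the path. The surrounding medium is the next question. In the calculation, the barrier, counted from the reactant at its lowest located minimum, falls by 2.0 kcal/mol on the way from the gas phase into the SMD (solvation model based on density) continuum model of acetonitrile, at B3LYP-D3(BJ)/def2-SVP, in electronic energy. Alongside it, the barrier, counted from the reactant at its lowest located minimum, falls by 1.5 kcal/mol on the way from the gas phase into the SMD (solvation model based on density) continuum model of toluene, at B3LYP-D3(BJ)/def2-SVP, in electronic energy. The choice of method is the final question. One set of structures, the saddle point and the minima on both sides as optimised at B3LYP-D3(BJ)/def2-SVP, gives a barrier in enthalpy above the minimum at the reactant end of the path in the gas phase of 11.8 kcal/mol at B3LYP-D3(BJ)/def2-SVP, 12.1 kcal/mol at B3LYP/6-31G(d), 15.6 kcal/mol at PBE0-D3(BJ)/def2-SVP, 20.4 kcal/mol at ωB97X-D/6-311+G(d,p) and 16.6 kcal/mol at PBE0-D3(BJ)/def2-TZVP. The blind forecast of 24.0 kcal/mol for the barrier in enthalpy above the minimum at the reactant end of the path at PBE0-D3(BJ)/def2-TZVP//B3LYP-D3(BJ)/def2-SVP in the gas phase lies 7.4 kcal/mol over the calculated value.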